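`C[C@:8]12C[C@H:4]1C(=O)O2>>C[C@H:8]1C[C+:4]=C([O-])O1` is the first reaction, and three bonds change in it. C8-H4 forms. C4-H4 breaks, and C8-C4 breaks. One hydrogen, H4, leaves C4 and ends on C8, while the two carbons it travels between let go of each other.

`C=[C:6]([CH:10]=[C:1](C)C)[NH:3]N>>C=[C:6]1[CH-:10][C:1](C)(C)[N@@H+:3]1N` is the second reaction, and in it N3-C1 forms. C1-C10, drawn double at the start, drops to a single bond. None of its bonds is cut outright, and every hydrogen stays where it was.

The starting molecule of the first reaction, `C[C@:8]12C[C@H:4]1C(=O)O2`, is a bicycle. A three-membered carbon ring and a four-membered lactone ring share one edge. That edge is C8-C4, the carbon-carbon bond that breaks. C8 carries a methyl group and the ring oxygen of the lactone. C4 carries H4 and the carbonyl carbon. A methylene group bridges C8 and C4 and completes the carbon ring.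

With the shared edge gone, the two rings merge into one. The product is `C[C@H:8]1C[C+:4]=C([O-])O1`. Its one ring has five members: the oxygen, C8, the methylene group, C4 and the former carbonyl carbon. C8 now holds the methyl group, the former H4, the methylene carbon and the ring oxygen. C4 has no hydrogen left; it is drawn with a positive formal charge and a double bond to the neighbouring carbon. The outer oxygen on that neighbour, double-bonded at the start, is drawn singly bonded and with a negative formal charge. At the saddle point the reacting atoms C8, C4 and H4 form a ring of three atoms.

The second reaction starts from an open chain, `C=[C:6]([CH:10]=[C:1](C)C)[NH:3]N`. C6 is the branching point: it bears a terminal methylene group through a double bond, the nitrogen N3, and C10. C10 has one hydrogen and is double-bonded to C1, which carries two methyl groups. N3 has one hydrogen and a terminal amino group; the nitrogen end of the molecule is a hydrazine unit. The two carbon-carbon double bonds stand next to each other, a diene.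

N3 reaches across to C1, and the chain closes. The product `C=[C:6]1[CH-:10][C:1](C)(C)[N@@H+:3]1N` contains a four-membered ring of N3, C6, C10 and C1. N3 now has four bonds and is drawn with a positive formal charge. C10 keeps its hydrogen and is drawn with a negative formal charge. C1 holds its two methyl groups, C10 and N3. The terminal methylene group on C6 and the amino group on N3 stay outside the ring, drawn as at the start.

Side by side, the drawings share several things. Each reaction turns an uncharged molecule into a product drawn with one positive and one negative formal charge. Each changes the count of rings: the first reaction merges two rings into one, the second makes a ring out of a chain. They part in much else. The first molecule holds carbon, hydrogen and oxygen, the second carbon, hydrogen and nitrogen. The first reaction cuts a carbon-carbon bond and moves a hydrogen; the second joins nitrogen to carbon and leaves every hydrogen on the atom that bore it. Reading the changing bonds of each, in the first reaction a hydrogen is among the atoms whose bonds form or break, in the second reaction none is; both start from one molecule and end as one.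

The level is ωB97M-V/def2-TZVP on geometries from B3LYP-D3(BJ)/def2-SVP in the gas phase throughout; each barrier is counted from the minimum at the reactant end of the path. Temperature 298.15 K; zero-point and thermal terms from a frequency calculation at B3LYP-D3(BJ)/def2-SVP.

From electronic energy to free energy, the first reaction's barrier in kcal/mol reads 65.0 (electronic energy), 62.8 (zero-point energy added), 62.6 (enthalpy), 62.9 (free energy, harmonic, 1 atm), 62.9 (free energy, low modes after Grimme, 1 M). For the second reaction, in kcal/mol: 62.4 in electronic energy, 60.4 with zero-point energy, 60.1 as an enthalpy, 61.1 as a free energy (harmonic, 1 atm), 61.0 as a free energy (low modes after Grimme, 1 M).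

From 1 atm to 1 M neither free-energy barrier moves: in each reaction one species becomes one saddle point. What is left of the last step once the standard state is set aside, 0.0 in the first reaction and -0.1 kcal/mol in the second, is the low modes' treatment after Grimme.

For the bicyclic lactone with its wandering H4, the first reaction's zero-point step, -2.2 kcal/mol, lies above the last tenth of the 830 reactions from one molecule, where a hydrogen goes from carbon to carbon: median -3.7, first and last tenth -5.2 and -2.7 kcal/mol. Ring closure of the hydrazine chain belongs to another family: among the 5,257 reactions from one molecule with no hydrogen among the atoms whose bonds form or break the zero-point step has a median of -1.9 and its first and last tenth at -3.3 and -0.8 kcal/mol: the second reaction's, -2.0 kcal/mol, lies between these two tenths.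

Set the lactone and the chain beside each other: zero-point energy shifts the first reaction's barrier by -2.2 and the second's by -2.0 kcal/mol: the two steps are about the same. Counting off the drawings gives six bonds to hydrogen in the bicyclic lactone and twelve in the hydrazine chain, and above 2,500 cm-1 the first reaction has six modes in the reactant and five at the saddle point, the second twelve and twelve; in both the first count equals the number of bonds to hydrogen atoms. C4-H4 breaks and C8-H4 forms on the way through the three-atom ring; of the two zero-point steps the modes above 2,500 cm-1 give -4.7 in the first reaction and -0.2 kcal/mol in the second, 4.5 kcal/mol apart, the lower in the first reaction; all other modes together give +2.5 in the first and -1.8 kcal/mol in the second. Among pairs of a hydrogen shift and a ring closure, this pair's two zero-point steps are about the same; in 79 of 100 pairs of this kind the zero-point step is the lower where a hydrogen is among the atoms whose bonds form or break.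

Finally, with the lactone opening set against the chain closure, the first reaction's barrier less the second's is +2.6 kcal/mol in electronic energy and +1.9 kcal/mol in free energy (low modes after Grimme, 1 M): the gap moves by no more than 1.0 kcal/mol.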